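In `NC1C(=O)[O:4][C:9]([CH2:7]O)=[CH:8]1>>NC1C(=O)[O+:4]=[C-:9][CH:8]1[CH2:7]O`, a hydroxymethyl group and the ring oxygen O4 sit on C9, while C8 carries one hydrogen and is bonded to a ring carbon that bears an amino group.

The class of this step gathers steps that start from one molecule, drawn from a public data set and recomputed at one level, in each of which, as here, a carbon-carbon bond forms, a carbon-carbon bond breaks, a carbon-oxygen single bond becomes a double bond and a carbon-carbon double bond becomes a single bond. In the steps of one class the same bonds change and the same ones share an atom; the members have at most 10 non-hydrogen atoms.

What is the starting molecule? The reactant `NC1[CH:8]=[C:9]([CH2:7]O)[O:4]C1=O` is a five-membered lactone. Going round its ring from O4, one meets C9, C8, the carbon with the amino group and the carbonyl carbon, which is bonded back to O4. The ring's one carbon-carbon double bond joins C9 and C8. C7 is the methylene carbon of the hydroxymethyl group, and its only bond to the ring is the one to C9.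

Which bonds change between the labelled atoms? C7-C9 breaks and C7-C8 forms. C9-C8 drops to a single bond, and C9-O4 rises to a double bond.

What is new in the product? In `NC1C(=O)[O+:4]=[C-:9][CH:8]1[CH2:7]O`, C8 bears the hydroxymethyl group beside its hydrogen. C9 now has only its two ring neighbours, carries no hydrogen and bears a formal negative charge, and O4 bears a formal positive charge.

What shape do the reacting atoms take at the saddle point? There C7, C8 and C9 form a three-membered ring, and O4 lies outside it.

B3LYP-D3(BJ)/def2-SVP for energies, geometries and harmonic frequencies alike, an ideal gas at 298.15 K and 1 atm; in this class one molecule passes through the saddle point, and barriers count from the minimum at the reactant end of the path. A Gibbs free energy of activation adds to the electronic barrier the changes in zero-point energy, thermal enthalpy and, times minus the temperature, entropy. This step's barrier goes from 75.7 kcal/mol in electronic energy to 74.2 kcal/mol in free energy: by -1.5 kcal/mol. The class is counted over 65 steps: their median correction is -1.3 kcal/mol, and four in five of them fall between -2.2 kcal/mol and -0.6 kcal/mol; the step told here lies inside that range. For a further step of the class: its electronic barrier less 1.3 kcal/mol, margin 0.9 kcal/mol: enough in at least four of five counted steps. The rule's answer for this step is 74.4 kcal/mol, the calculated barrier 74.2 kcal/mol; they part by 0.2 kcal/mol: inside the margin.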